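The forecaster could see the structures, the bonds that change, the level, the medium and what was asked. It could not see one number of the calculation. I start where it started, with the drawing: `Cl/[CH:4]=[CH:1]/[CH:3]=[CH2:6].FC(F)[CH:7]=[O:8]>>FC(F)[C@@H:7]1[CH2:6][CH:3]=[CH:1][C@H:4](Cl)[O:8]1`.

As drawn, from left to right, this step is a hetero-Diels-Alder reaction of a diene with a heterodienophile.

Partner A is `[CH2:6]=[CH:3]/[CH:1]=[CH:4]/Cl`, which bears C1, C3, C4 and C6, and partner B is `[O:8]=[CH:7]C(F)F`, which bears C7 and O8.

I read the labels one at a time. In partner A, C6 is the methylene end and C4 carries the chlorine. C3 and C1 stand between them. In partner B, C7 carries the difluoromethyl group and O8 is the carbonyl oxygen. C6-C7 forms. C4-O8 forms. C3-C1 rises to a double bond. C7-O8 drops to a single bond, and so do C6-C3 and C1-C4. The product is a six-membered ring that holds O8. I commit to that reading and move on.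

Now the reasoning of the forecaster, which I retell before I touch any result. The forecaster reasoned that the difluoromethyl group would pull electron density out of the carbonyl. It reasoned that C7 would be strongly electrophilic. The forecaster argued that unsubstituted C6 would be the richest site for attack on C7. That bond should lead, and C4-O8 should lag and stay long. It guessed a length for each of the two bonds. The forecaster concluded that the transition state would be early because the geometry would stay closer to the reactants. For the barrier, the forecaster reasoned that an entropic penalty would come on top of the electronic part. It expected the electron-poor aldehyde to lower that electronic part. It guessed a free-energy barrier from those two terms.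

Now the calculation. It locates the saddle point with a single imaginary frequency of 503i cm-1. I take the carbon-carbon bond to begin with. The optimised structure has C6-C7 at 1.94 Å at the transition state. The forecast of 2.05 Å for C6-C7 proved 0.11 Å too long, which counts as a hit. I turn to the oxygen end, where the saddle point shows C4-O8 at 2.20 Å. The forecast of 2.35 Å for C4-O8 proved 0.15 Å too long, which counts as a hit. For scale I note C6-C7 at 1.53 Å at the product end of the path and C4-O8 at 1.38 Å.

I need a second measure now. By bond order is meant the Wiberg bond order in the IAO basis, by charge the IAO charge, at B3LYP-D3(BJ)/def2-SVP. The two forming bonds carry a bond order of 0.51 for C6-C7 at the transition state and a bond order of 0.25 for C4-O8. The four-carbon chain of partner A has a bond order of 1.38 for C6-C3, a bond order of 1.39 for C3-C1 and a bond order of 1.49 for C1-C4. The carbonyl of partner B has a bond order of 1.45 for C7-O8.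

How far have the new bonds come? C6-C7 has made 50% of its change in bond order. C4-O8 has made 23% of its change in bond order. On average the two forming bonds stand at 37% of their change in bond order. I also note a synchronicity of 0.64 at the transition state. The blind forecast that the transition state would be early holds: the saddle point is early.

Charge is my next stop. Partner A has given up 0.28 e of charge at the transition state, and partner B has taken up 0.28 e of charge at the transition state. On the oxygen I set a charge of -0.35 e on O8 at the reactant end of the path beside a charge of -0.48 e on O8 at the transition state.

That leaves the energy, my last question. Unless something else is named, barriers are counted from the separated molecules and given in free energy (harmonic, 1 atm), in the gas phase, at ωB97M-V/def2-TZVP//B3LYP-D3(BJ)/def2-SVP. I break the climb into its parts on the electronic side. The 22.3 kcal/mol of electronic energy to distort partner A, the 16.5 kcal/mol of electronic energy to distort partner B and the electronic interaction energy of -27.0 kcal/mol between them add up to the barrier of 11.8 kcal/mol in electronic energy above the separated molecules at B3LYP-D3(BJ)/def2-SVP in the gas phase. I check the medium once. At B3LYP-D3(BJ)/def2-SVP, in electronic energy, the SMD (solvation model based on density) continuum model of acetonitrile in place of the gas phase moves the barrier, counted from the separated molecules, by 0.6 kcal/mol: the two values count as about the same. At the other end of the step lies a reaction energy that comes to -15.2 kcal/mol between the separate, relaxed molecules of the two sides, in free energy (harmonic, 1 atm) at ωB97M-V/def2-TZVP//B3LYP-D3(BJ)/def2-SVP in the gas phase. The free-energy barrier is the number I came for. The barrier in free energy (harmonic, 1 atm) above the separated molecules in the gas phase, always with the saddle point and the minima on both sides as optimised at B3LYP-D3(BJ)/def2-SVP, comes to 27.5 kcal/mol at B3LYP-D3(BJ)/def2-SVP, 34.6 kcal/mol at B3LYP/6-31G(d), 27.4 kcal/mol at B3LYP-D3(BJ)/6-31G(d), 25.4 kcal/mol at PBE0-D3(BJ)/def2-SVP and 33.7 kcal/mol at ωB97M-V/def2-TZVP. The blind forecast of 29.0 kcal/mol for the barrier in free energy (harmonic, 1 atm) above the separated molecules at ωB97M-V/def2-TZVP//B3LYP-D3(BJ)/def2-SVP in the gas phase proved 4.7 kcal/mol too low.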